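Take the bonds in `C[Si:1]Cl.Fc1cccc([SiH3:7])c1>>C[Si@H:1](Cl)[SiH2:7]c1cccc(F)c1`: Si1-Si7 and Si1-H7 have to form, and Si7-H7 has to break. The step drawn here, read from left to right, is an insertion of a silylene into the Si-H bond of a hydrosilane. The silylene in this step bears a chlorine atom on its silicon. Before you go on, fix the names: partner A is `C[Si:1]Cl`, which bears Si1, and partner B is `Fc1cccc([SiH3:7])c1`, which bears Si7 and H7.

Now count neighbours, as you can from the drawing alone. Si1 starts with two groups, and one of them is a methyl group. It ends with four different groups: that methyl group, the chlorine, Si7 and H7. Si7 starts with the fluorinated ring and three hydrogens, H7 among them, and the fluorine stands meta to Si7 on that ring. Si7 ends with the ring, two hydrogens and Si1. What, then, do you want to know? How long are the three reacting bonds at the saddle point? How far has each one come? Which partner gives electrons? And what does the whole change cost?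

Begin with the geometry. The optimised structure has Si1-Si7 at 2.43 Å and Si1-H7 at 1.71 Å and Si7-H7 at 1.71 Å at the transition state. For comparison, the path starts from Si7-H7 at 1.53 Å at the reactant end of the path. It ends with Si1-Si7 at 2.35 Å at the product end of the path and Si1-H7 at 1.49 Å.

How do you put progress on a common scale? You need a second yardstick, and here it is: the charges are IAO charges and the bond orders are of Wiberg's kind, in the IAO basis, at B3LYP-D3(BJ)/def2-SVP. On that scale, Si1-Si7 stands at 63% of its change in bond order at the transition state, Si1-H7 stands at 50% of its change in bond order and Si7-H7 stands at 48% of its change in bond order. At the transition state, Si1-Si7 is further along than Si7-H7. Where does that place the saddle point between the two ends? The transition state is central, and along the path the bonds change in one stage. What motion carries the system across? The structure has a single imaginary frequency of 302i cm-1, and Si7-H7 makes up 60% of the stretching of the three forming and breaking bonds in the imaginary mode.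

Which way do the electrons go? Compare the frontier orbitals of the two partners: the gap from the HOMO of partner A to the LUMO of partner B at B3LYP-D3(BJ)/def2-SVP, 5.4 eV, is larger than the gap from the HOMO of partner B to the LUMO of partner A at B3LYP-D3(BJ)/def2-SVP, 4.4 eV. Then count the charge on each partner: partner B has given up 0.08 e of charge at the transition state, and partner A has taken up 0.08 e of charge at the transition state.

Now for the cost, and you need a convention for it. Here the level is ωB97X-D/def2-SVP//B3LYP-D3(BJ)/def2-SVP in the gas phase, energies are told in electronic energy and a barrier is measured from the complex of the two partners, save where something else is named. How high is the climb? The calculation gives a 10.6 kcal/mol barrier at ωB97X-D/def2-SVP//B3LYP-D3(BJ)/def2-SVP in the gas phase, in electronic energy, above the complex of the two partners. And where does the step end? It comes out with a -40.9 kcal/mol reaction energy at ωB97X-D/def2-SVP//B3LYP-D3(BJ)/def2-SVP in the gas phase, in electronic energy, between the minima at the two ends of the path.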